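`CC[C:6](=[O:8])/[C:3](c1cccnc1)=[C:5](/C)[O:7][SiH3:4]`

One group is exchanged and nothing else: the group on C3. In the 3-pyridyl member that group is joined to C3 through a ring carbon, and the step is drawn as `CC[C:6](=[O:8])/[C:3](c1cccnc1)=[C:5](/C)[O:7][SiH3:4]>>CC/[C:6]([O:8][SiH3:4])=[C:3](\c1cccnc1)[C:5](C)=[O:7]`. In the methoxy member it is joined to C3 through its oxygen, and the step is drawn as `CC[C:6](=[O:8])/[C:3](OC)=[C:5](/C)[O:7][SiH3:4]>>CC/[C:6]([O:8][SiH3:4])=[C:3](\OC)[C:5](C)=[O:7]`.

What happens in both drawings? The silyl group, with Si4 at its centre, moves from O7 to O8. O8-Si4 forms and O7-Si4 breaks. Around these two bonds the skeleton shifts as well: C6-C3 rises to a double bond, C3-C5 drops to a single bond, C5-O7 rises to a double bond and O8-C6 drops to a single bond.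

Where does the varied group sit relative to all this? C3 is part of neither O8-Si4 nor O7-Si4. It is bonded to C5, which carries O7, and to C6, which carries O8. The group therefore stands next to the carbons of the shifting skeleton, two bonds from C3 to each oxygen.

How high is the barrier in each member? Unless something else is named, an energy here is an electronic energy at ωB97M-V/def2-TZVP on geometries from B3LYP-D3(BJ)/def2-SVP in the gas phase, and a barrier is counted from the reactant at its lowest located minimum. Going from the 3-pyridyl member to the methoxy member raises the barrier in electronic energy above the reactant at its lowest located minimum at ωB97M-V/def2-TZVP//B3LYP-D3(BJ)/def2-SVP in the gas phase by 1.4 kcal/mol, from 4.9 kcal/mol to 6.3 kcal/mol.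

What do the two transition states look like? Charges are IAO charges and bond orders are Wiberg bond orders in the IAO basis, at B3LYP-D3(BJ)/def2-SVP. The bond that forms comes up for inspection, O8-Si4, and then the bond that breaks, O7-Si4. How far has each come in the two members, and what charge sits on O8, O7 and Si4? In the calculation, the two members are about the same in the share of its change in bond order that O8-Si4 has made, the share of its change in bond order that O7-Si4 has made, the charge on O8, the charge on O7 and the charge on Si4, all at the transition state.

Where on the path does the saddle point lie? For this step, the transition state is central in both members.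

Where does the step end, with the silyl group on O8? Here the reaction energy in electronic energy between the separate, relaxed molecules of the two sides at ωB97M-V/def2-TZVP//B3LYP-D3(BJ)/def2-SVP in the gas phase for the 3-pyridyl member, 0.2 kcal/mol, and that for the methoxy member, 0.2 kcal/mol, are about the same.

The energies of the geometries' own method give a second pair of barriers to set beside the first: the barrier in electronic energy above the reactant at its lowest located minimum at B3LYP-D3(BJ)/def2-SVP in the gas phase for the 3-pyridyl member, 4.8 kcal/mol, is lower than that for the methoxy member, 6.0 kcal/mol.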